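The reactant is a bicyclic ether in which a five-membered ring holding one oxygen shares an edge with a cyclopropane; beside the oxygen, on the side away from the cyclopropane, sits a methylene group.

`C1[C@H]2C[CH2:8][O:2][C@@H]12>>C1[C@H]2C[C-:8]=[O+:2][C@@H]12.[H][H]`

As drawn, both hydrogens of that methylene group leave one carbon and join to a hydrogen molecule: C8-H8a breaks, C8-H8b breaks and H8a-H8b forms. The ring product is drawn with a formally negative carbon doubly bonded to a formally positive oxygen.

For the hydrogen molecule and the ring product, where the path ends, the product molecules lie side by side in one complex.

The Wiberg bond orders (IAO basis, at B3LYP-D3(BJ)/def2-SVP) of the bonds that change, each at the reactant end of the path, at the transition state and at the product end: H8a-H8b 0.00, 0.38, 0.98; C8-H8a 0.95, 0.57, 0.02; C8-H8b 0.94, 0.48, 0.02; C8-O2 0.96, 1.25, 1.49.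

The synchronicity at the transition state is 0.92: it is counted only over the bonds that form or break (H8a-H8b, C8-H8a and C8-H8b), not over those that only change their order, and 1 would mean that all of them have gone through the same share of their change in bond order.

Atom by atom, the IAO charge, at B3LYP-D3(BJ)/def2-SVP, in e at the reactant end of the path, the transition state, the product end: O2 -0.39, -0.27, -0.20; C8 -0.03, -0.01, -0.01; H8a 0.13, 0.15, 0.02; H8b 0.11, -0.10, -0.04.

H8b is one of the two hydrogens on the methylene carbon C8, which is bonded to the ring oxygen. In the calculation, on the way to the transition state H8b has become more negative by 0.21 e: the largest such shift among the named atoms.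

O2 is the ring oxygen, bonded on one side to C8 and on the other to a carbon of the cyclopropane. At this atom, on the way to the transition state O2 has become more positive by 0.12 e: the largest such shift among the named atoms.

Reactant end of the path, transition state, product end: in that order, the sum of the Wiberg orders of the changing bonds that end at one atom: H8b (H8a-H8b and C8-H8b): 0.94, 0.86, 1.00, the transition state's neither the lowest nor the highest of the three by as much as 0.10.

For the departure of the two hydrogens from C8 the calculation gives an 89.1 kcal/mol barrier in electronic energy above the minimum at the reactant end of the path at ωB97M-V/def2-TZVP//B3LYP-D3(BJ)/def2-SVP in the gas phase.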